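`N#CC[N:5]=[N+:2]=[N-:7].N#C[C:3](C#N)=[CH2:9]>>N#CC[N:5]1[N:2]=[N:7][C:3](C#N)(C#N)[CH2:9]1`

`Clc1cccc([N:5]=[N+:2]=[N-:7])c1.N#C[C:3](C#N)=[CH2:9]>>N#C[C:3]1(C#N)[N:7]=[N:2][N:5](c2cccc(Cl)c2)[CH2:9]1`

The two reactions drawn here belong to one class: read from left to right, each is a 1,3-dipolar cycloaddition of an azide to an alkene.

One thing separates the two drawings: the group on N5. In the cyanomethyl member that group is a methylene carbon carrying a cyano group. In the 3-chlorophenyl member it is a benzene ring, bonded to N5 through a ring carbon, with a chlorine meta to that carbon. Everything else is shared. Each azide is a chain of three nitrogens: N5 carries the group, N2 is the middle atom with a formal plus charge, and N7 is the end atom with a formal minus charge. The partner is the same alkene for both members: C3 carries two cyano groups, C9 is a methylene end, and a double bond joins them. Two bonds form, N5-C9 and N7-C3, and no bond is drawn as breaking. C9-C3 drops to a single bond. Note for later: the changed group stands right on an atom that gains a bond, with N5 finishing up bonded to that group, to N2 and to C9. Each product is a five-membered ring of three nitrogens and two carbons, running N5, N2, N7, C3, C9 and back to N5. In that ring N5-N2 is drawn single and N2-N7 double, and C3 keeps both cyano groups.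

No lower barrier is named where the two lie within 1.0 kcal/mol; the zero of both barriers is the separated molecules; one set of geometries, from the gas phase, serves both media; the kind of energy and the level stay the same throughout: electronic energy, at B3LYP-D3(BJ)/def2-SVP.

In the gas phase, the cyanomethyl member has a barrier of 10.5 kcal/mol and the 3-chlorophenyl member one of 11.2 kcal/mol; with 0.7 kcal/mol between the two, the barriers are too close to call.

In a conductor-like polarizable continuum model of acetonitrile the barrier is 7.6 kcal/mol for the cyanomethyl member and 9.1 kcal/mol for the 3-chlorophenyl member, a gap of 1.5 kcal/mol with the cyanomethyl member as the lower.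

Set against the gas phase, the conductor-like model of acetonitrile moves the cyanomethyl member's barrier by -2.9 kcal/mol and the 3-chlorophenyl member's by -2.1 kcal/mol; with its sign, as the 3-chlorophenyl member's barrier less the cyanomethyl member's, the gap reads +0.7 kcal/mol and then +1.5 kcal/mol: a move of 0.8 kcal/mol.

Across 490 counted pairs of 505 reactions in this class, the sizes of the moves have these medians: 1.4 kcal/mol for a barrier, 0.5 kcal/mol for a gap; for eight of ten gaps the move is 1.1 kcal/mol or less; where the gap is called in the gas phase, in 278 pairs, the order holds in the conductor-like model of acetonitrile in 228, turns in none and is too close to call in 50; this pair is one of those counted.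

Should a further pair of this class come up, the gap in the conductor-like model of acetonitrile is estimated as the gap in the gas phase, plus or minus 1.1 kcal/mol in eight cases of ten; against a gap's 0.5 kcal/mol, a barrier's own median move is 1.4 kcal/mol: twice as much or more; these numbers leave aside how near the continuum model comes to the truth.

For this pair the gap's move is 0.8 kcal/mol: within the 1.1 kcal/mol that covers eight cases of ten; in the gas phase the two are too close to call; in the conductor-like model of acetonitrile the cyanomethyl member has the lower barrier.

How often such an estimate holds was counted on some computed cases of the class; for further cases it may hold less often.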